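How far along its path does the saddle point of the step `CO[B:8](OC)[CH2:9]/[CH:1]=[CH:4]/Cl.FC(F)[CH:7]=[O:3]>>CO[B:8](OC)[O:3][C@H:7](C(F)F)[C@@H:4](Cl)[CH:1]=[CH2:9]` lie, and where does that stand among the steps of its class?

The ring of atoms in which the bonds change has six members at the saddle point, in a boat shape: B8, C9, C1, C4, C7 and O3, read around the ring. The step drawn here, read from left to right, is an allylboration of an aldehyde.

The boron compound, `CO[B:8]([CH2:9]/[CH:1]=[CH:4]/Cl)OC`, has B8 bearing two methoxy groups and the methylene carbon C9. C9 is bonded to C1, and C1 is joined by a double bond to C4. C4 carries one hydrogen and a chlorine atom, and the double bond is drawn trans, with C9 and the chlorine on opposite sides. The aldehyde, `[O:3]=[CH:7]C(F)F`, has its carbonyl carbon C7 double-bonded to O3, and C7 carries one hydrogen and a difluoromethyl group.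

Two bonds form and one breaks. C4-C7 forms between the chlorine-bearing alkene carbon and the carbonyl carbon. B8-O3 forms between boron and the carbonyl oxygen. C9-B8 breaks, and boron is then bonded to three oxygen atoms. Three further bonds change as drawn: C1-C9 rises to a double bond, C4-C1 drops to a single bond, and O3-C7 drops to a single bond.

The product, `[CH2:9]=[CH:1][C@H:4](Cl)[C@H:7]([O:3][B:8](OC)OC)C(F)F`, shows the outcome. C9 is now the methylene end of a terminal vinyl group, attached through C1 to C4. C4 bears the chlorine, one hydrogen, that vinyl group and C7. C7 bears the difluoromethyl group, one hydrogen, O3 and C4. O3 links C7 to B8, which still carries its two methoxy groups. C4 and C7 are neighbouring stereocentres in the product as drawn.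

Among the reacting atoms, then, the chlorine stands directly on C4, the two fluorine atoms stand on the carbon next to C7, and the methoxy oxygens stand directly on B8. C1 and C9 carry only hydrogen beyond their bonds within the ring.

At B3LYP-D3(BJ)/def2-SVP in the gas phase: electronic energies, counted from the complex of the two partners; a bond's progress is the share made of its change in Wiberg bond order between the path's two ends. This step's barrier is 15.6 kcal/mol and its reaction energy -39.8 kcal/mol. At the saddle point C4-C7 measures 2.33 Å (bond order 0.26), B8-O3 measures 1.61 Å (bond order 0.62) and C9-B8 measures 1.76 Å (bond order 0.67). The 67 steps of its class, computed alike, have a median of 38% for how far the three forming and breaking bonds have come at the saddle point, and eight of ten lie between 29% and 45%; here it is 37% on the mean: this step lies inside that span. Cut in two at their median reaction energy, -36.4 kcal/mol, these steps part so: the more downhill half has its saddle points at a median of 34%, the other half at 43%: in this class the bonds have come less far at the saddle points of the more downhill steps; this step is of the more downhill half. Its class beside two others computed alike, in the order of their median reaction energies; each gives that median and the median of how far the bonds have come at the saddle points: this step's class, 67 steps: -36.4 kcal/mol, 38%; a 1,3-dipolar cycloaddition of a nitrone to an alkene, 415 steps: -20.9 kcal/mol, 39%; a Nazarov cyclisation, 34 steps: -2.8 kcal/mol, 45%. Within 9 points of the median of this step's class: there lie eight of ten or more of its steps, and so much a next step of the class has to allow for; less far the more downhill that next step is.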